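Notes to self on the cyanate-to-isocyanate shift of `C=C[C@H](OC#N)C(=O)OCC`. What the forecaster could see: the two drawn structures, the list of bonds that change, the method and medium, and the questions asked. What it could not see: any energy, any distance, any bond order from the calculation.

The structures first, with labels: `CCOC(=O)[C@H:9]([CH:8]=[CH2:4])[O:6][C:7]#[N:2]>>CCOC(=O)/[CH:9]=[CH:8]\[CH2:4][N:2]=[C:7]=[O:6]`. C9 carries the ester group, the vinyl group and the cyanate oxygen O6. O6 is joined to C7, and C7 is joined to N2 by the triple bond of the cyano unit. In the product `CCOC(=O)/[CH:9]=[CH:8]\[CH2:4][N:2]=[C:7]=[O:6]` the nitrogen sits on C4, the old methylene end of the vinyl group. Reading it bond by bond: O6-C9 breaks and N2-C4 forms. C9-C8 and O6-C7 rise to double bonds, while C8-C4 drops to a single bond and C7-N2 drops from a triple to a double bond. The reacting atoms N2, C7, O6, C9, C8 and C4 form a ring of six atoms at the saddle point, with the ester carbonyl group in the s-cis arrangement relative to the developing C9-C8 double bond.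

Now the forecast. The forecaster reasoned that all changes would happen in one cyclic transition state. It reasoned that the driving force should be large, since the isocyanate was thought to be more stable than the cyanate and the new double bond would end up conjugated with the ester group. From that the forecaster inferred that the transition state should look like the reactant, with the breaking bond stretched only moderately and the forming bond still long. The forecaster argued, mistakenly, that the ester on C9 would ease a heterolytic loosening of the bond to O6; an ester in fact withdraws electrons and destabilises positive charge on that carbon. For the barrier, the forecaster thought that rearrangements of this kind should be intrinsically easy, but that the s-cis arrangement should cost something over the alternative shape through eclipsing and poorer orbital alignment.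

On to the geometry of the optimised saddle point. It has a single imaginary frequency of 273i cm-1. The breaking bond starts from O6-C9 at 1.46 Å at the reactant end of the path, and the saddle point shows O6-C9 at 1.96 Å at the transition state. The forecast of 2.05 Å for O6-C9 is 0.09 Å longer than the calculated value and counts as a hit. The other end of the ring is the nitrogen-to-methylene contact, found as N2-C4 at 2.53 Å. For this distance, the forecast of 2.20 Å for N2-C4 is 0.33 Å shorter than the calculated value. For reference, the finished bond is N2-C4 at 1.44 Å at the product end of the path.

How far have the two bonds come? A convention for later: bond orders are Wiberg bond orders in the IAO basis and charges are IAO charges, at B3LYP-D3(BJ)/def2-SVP. The computed structure carries a bond order of 0.38 for O6-C9 at the transition state and a bond order of 0.15 for N2-C4. Expressed as progress, O6-C9 stands at 55% of its change in bond order, whereas N2-C4 stands at 15% of its change in bond order. The two forming and breaking bonds have made 35% of their change in bond order on average. On where the saddle point lies along the path: the blind forecast that the transition state would be early holds: the transition state is early. The same analysis returns a synchronicity of 0.42 at the transition state.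

Charges, each next to its reactant value. O6 goes from a charge of -0.28 e on O6 at the reactant end of the path to a charge of -0.37 e on O6 at the transition state. N2 goes from a charge of -0.31 e on N2 at the reactant end of the path to a charge of -0.37 e on N2 at the transition state.

Energies are left. Convention, once: what follows is electronic energy at ωB97M-V/def2-TZVP on geometries from B3LYP-D3(BJ)/def2-SVP in the gas phase wherever nothing else is named, with each barrier counted from the minimum at the reactant end of the path. The whole step comes with a reaction energy in electronic energy between the minima at the two ends of the path at ωB97M-V/def2-TZVP//B3LYP-D3(BJ)/def2-SVP in the gas phase that comes to -31.6 kcal/mol. The climb to the saddle point is a 17.6 kcal/mol barrier in electronic energy above the minimum at the reactant end of the path at ωB97M-V/def2-TZVP//B3LYP-D3(BJ)/def2-SVP in the gas phase. The blind forecast of 24.0 kcal/mol for the barrier in electronic energy above the minimum at the reactant end of the path at ωB97M-V/def2-TZVP//B3LYP-D3(BJ)/def2-SVP in the gas phase lies 6.4 kcal/mol over the calculated value.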